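Note to self, so I can reread this later. The forecaster could see the two structures, the list of bonds that form and break, the level, the medium and what was being asked. It could see no energy, no distance and no bond order from the calculation. So I start where it started, with the step as drawn: `Fc1cc(F)cc([C@@H:4]([CH:8]=[CH2:7])[S:5][C:6]#[N:3])c1>>Fc1cc(F)cc(/[CH:4]=[CH:8]/[CH2:7][N:3]=[C:6]=[S:5])c1`

Reading the labels off the left side: C4 holds the difluorophenyl ring, S5 and C8. C8 is double-bonded to the methylene end C7. S5 carries C6, and C6 is triple-bonded to N3, which makes up the cyano group. The two fluorine atoms stand meta to the ring position that bears C4. On the right side, N3 is bonded to C7, C6 sits between N3 and S5, and C4 is double-bonded to C8. Bond by bond in the drawing: N3-C7 forms and S5-C4 breaks. C4-C8 rises to a double bond, while C8-C7 drops to a single bond. C6-S5 rises to a double bond, while N3-C6 drops to a double bond.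

The step drawn here, read from left to right, is a [3,3]-sigmatropic rearrangement of an allylic cyanate or thiocyanate to an isocyanate or isothiocyanate.

The forecaster reasoned that the ring on C4 would take up positive or radical character as S5 departs. It reasoned that this should advance the cleavage of S5-C4. The forecaster thought the two fluorine atoms would temper that stabilisation slightly. The forecaster pictured a weak carbon-sulfur bond and a nitrogen that would bond late. The forecaster expected a loose transition state with S5-C4 strongly stretched and N3-C7 still long. The exothermic step should pull the transition state toward the reactant side. The cleavage of S5-C4 should pull the other way, and the forecaster concluded that the transition state would be central. For the height, the forecaster reasoned that the aryl group would bring the barrier under that of the parent rearrangement.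

Now the calculation, with geometry up front. C4, S5, C6, N3, C7 and C8 form a ring of six atoms at the transition state. The reactant structure has an S5-C4 distance of 1.90 Å at the reactant end of the path. The saddle point has an S5-C4 distance of 2.65 Å at the transition state. The forecast of 2.55 Å for S5-C4 is 0.10 Å shorter than the calculated value and counts as a hit. On the other side of the ring, the optimised saddle point has an N3-C7 distance of 2.24 Å. The forecast of 2.25 Å for N3-C7 is 0.01 Å longer than the calculated value and counts as a hit. The new bond ends up with an N3-C7 distance of 1.43 Å at the product end of the path.

How far has each bond come at the saddle point? The bond orders are of Wiberg's kind, in the IAO basis and the charges are IAO charges, at B3LYP-D3(BJ)/def2-SVP. The two drawn changes stand at N3-C7 with a bond order of 0.24 at the transition state and S5-C4 with a bond order of 0.29. N3-C7 has made 24% of its change in bond order, and S5-C4 has made 68% of its change in bond order. The two forming and breaking bonds have made 46% of their change in bond order on average, with a synchronicity of 0.53 at the transition state. The blind forecast that the transition state would be central holds: the transition state is central. At the transition state, S5-C4 is further along than N3-C7, and along the path S5-C4 changes before N3-C7. The path runs in one stage.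

What about the rest of the ring? The thiocyanate end shows C6-S5 with a bond order of 1.49 at the transition state and N3-C6 with a bond order of 2.43. The carbon chain shows C4-C8 with a bond order of 1.42 and C8-C7 with a bond order of 1.50.

Where does the charge go? The sulfur S5 goes from 0.21 e on S5 at the reactant end of the path to -0.02 e on S5 at the transition state. The nitrogen N3 goes from -0.23 e on N3 at the reactant end of the path to -0.30 e on N3 at the transition state.

Energies come last in these notes. Unless something else is named, an energy here is an electronic energy at M06-2X/def2-TZVP on geometries from B3LYP-D3(BJ)/def2-SVP in the gas phase and a barrier is counted from the reactant at its lowest located minimum. Across the whole step the calculation has a -11.0 kcal/mol reaction energy in electronic energy between the reactant and the product, each at its lowest located minimum at M06-2X/def2-TZVP//B3LYP-D3(BJ)/def2-SVP in the gas phase.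

Now the surroundings, in two cases.

The barrier, counted from the reactant at its lowest located minimum, falls by 1.5 kcal/mol on the way from the gas phase into the SMD (solvation model based on density) continuum model of toluene, at B3LYP-D3(BJ)/def2-SVP, in electronic energy. The barrier, counted from the reactant at its lowest located minimum, falls by 2.2 kcal/mol on the way from the gas phase into the SMD (solvation model based on density) continuum model of acetonitrile, at B3LYP-D3(BJ)/def2-SVP, in electronic energy.

How high is the climb in the gas phase? Level after level on the same structures (the saddle point and the minima on both sides, from B3LYP-D3(BJ)/def2-SVP), the barrier in electronic energy above the reactant at its lowest located minimum in the gas phase reads 12.4 kcal/mol at B3LYP-D3(BJ)/def2-SVP, 12.5 kcal/mol at B3LYP/6-31G(d), 11.5 kcal/mol at B3LYP-D3(BJ)/6-31G(d), 16.0 kcal/mol at PBE0-D3(BJ)/def2-SVP and 21.6 kcal/mol at M06-2X/def2-TZVP. The blind forecast of 21.0 kcal/mol for the barrier in electronic energy above the reactant at its lowest located minimum at M06-2X/def2-TZVP//B3LYP-D3(BJ)/def2-SVP in the gas phase lies 0.6 kcal/mol under the calculated value and counts as a hit.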